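Notes to self, one step, one molecule. Read off the drawing: an imine end on one side, a methyl ester on the other, and between them a carbon bearing a methyl group. The reaction as drawn is `[H]/N=[CH:2]\[CH:8](C)[C:6](=O)[O:5]C>>C[CH:8]=[C:6]=O.[H]/N=[CH:2]\[O:5]C`. What changes in this step is this: a carbon-oxygen bond forms, a carbon-carbon bond breaks, a carbon-oxygen bond breaks and a carbon-carbon single bond becomes a double bond; the class of this step holds steps that start from one molecule, taken from two public data sets and computed anew, that share one pattern of such changes with it. Membership goes by the changing bonds and by which of them share an atom, not by what else the molecule bears; the largest member has 10 non-hydrogen atoms. The reactant `[H]/N=[CH:2]\[CH:8](C)[C:6](=O)[O:5]C` is an open chain. C2 is the imine carbon: it carries one hydrogen, a double bond to a nitrogen with a hydrogen of its own, and a single bond to C8. C8 is the branch point, with a hydrogen and a methyl group, and it links C2 to C6. C6 is the ester carbon, with its carbonyl oxygen and a single bond to O5, and O5 carries the methyl group of the methoxy part. In this one step C2-O5 forms, C8-C2 breaks, C6-O5 breaks and C8-C6 rises to a double bond. At the saddle point C2, C8, C6 and O5 make up a ring of four atoms. Two molecules come out. One is methylketene, `C[CH:8]=[C:6]=O`, where the double bond C8-C6 is new and C6 now bears C8 and the carbonyl oxygen alone. The other is `[H]/N=[CH:2]\[O:5]C`, where the C2-O5 bond is new and C2 now bears O5 in place of C8. Geometries from B3LYP-D3(BJ)/def2-SVP; on them electronic energies in the gas phase, barriers from the minimum at the reactant end of the path. This step's barrier is 77.9 kcal/mol at B3LYP/def2-SVP and 76.4 kcal/mol at B3LYP-D3(BJ)/def2-SVP: it moves by -1.5 kcal/mol. For that change the class's median is -0.1 kcal/mol over 343 steps computed alike; eight of ten lie between -0.8 kcal/mol and +0.4 kcal/mol; this step lies under the lower end of that span. The class's median move is small, -0.1 kcal/mol, so it is the allowance that counts; what carries over to a next step computed alike is the barrier at B3LYP/def2-SVP plus the class's median, with an allowance of 0.7 kcal/mol, as an estimate of the barrier at B3LYP-D3(BJ)/def2-SVP: eight of ten or more of the counted steps lay inside. This step itself: 77.9 kcal/mol at B3LYP/def2-SVP against 76.4 kcal/mol at B3LYP-D3(BJ)/def2-SVP, 1.5 kcal/mol apart; with the median added 77.8 kcal/mol, 1.4 kcal/mol apart: outside the allowance. This step belongs to the 343 steps counted.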